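Notes to self on `[CH:2]#[N+:1][NH-:6].CC(=O)N(C)[CH:5]=[CH2:4]>>CC(=O)N(C)[C@H:5]1[NH:6][N:1]=[CH:2][CH2:4]1`. Start from the drawing. The dipole `[CH:2]#[N+:1][NH-:6]` is a chain of three heavy atoms: C2 with one hydrogen, N1 with the formal positive charge, N6 with one hydrogen and the formal negative charge. The alkene `[CH2:4]=[CH:5]N(C)C(C)=O` has a plain methylene end, C4, and a carbon C5 that bears the amide nitrogen, itself carrying a methyl and an acetyl group. C2-C4 forms and N6-C5 forms, so a ring closes. The ring drawn in `CC(=O)N(C)[C@@H]1CC=NN1` has five members, and the amide nitrogen ends up on the carbon next to the ring nitrogen that keeps its hydrogen.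

Before any numbers, the blind view. The forecaster reasoned that the dipole has no aryl groups to spread its charges and should therefore be highly reactive. It thought that the alkene would be a good partner for it, so the climb was expected to be low for a cycloaddition. The forecaster argued that a charge-separated dipole and a pi bond are traded for two strong sigma bonds in a neutral ring, so a strongly downhill step was expected.

Convention for what comes next: unless something else is named, an energy here is an electronic energy at ωB97M-V/def2-TZVP on geometries from B3LYP-D3(BJ)/def2-SVP in the gas phase, and a barrier is counted from the separated molecules. For this saddle point the calculation gives a barrier in electronic energy above the separated molecules at ωB97M-V/def2-TZVP//B3LYP-D3(BJ)/def2-SVP in the gas phase that comes to 7.3 kcal/mol. On the height of the climb, the blind forecast of 11.0 kcal/mol for the barrier in electronic energy above the separated molecules at ωB97M-V/def2-TZVP//B3LYP-D3(BJ)/def2-SVP in the gas phase lies 3.7 kcal/mol over the calculated value. Across the step I note a reaction energy of -65.3 kcal/mol in electronic energy between the separate, relaxed molecules of the two sides at ωB97M-V/def2-TZVP//B3LYP-D3(BJ)/def2-SVP in the gas phase. The blind forecast of -57.0 kcal/mol for the reaction energy in electronic energy between the separate, relaxed molecules of the two sides at ωB97M-V/def2-TZVP//B3LYP-D3(BJ)/def2-SVP in the gas phase lies 8.3 kcal/mol over the calculated value.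

Now the same saddle point quoted in other ways. The starting point of the count comes up next. With the two partners already sitting side by side as the zero, the result is a barrier in electronic energy above the complex of the two partners at ωB97M-V/def2-TZVP//B3LYP-D3(BJ)/def2-SVP in the gas phase that comes to 12.3 kcal/mol. At the level of the geometries themselves, counted from the complex of the two partners the barrier in electronic energy at B3LYP-D3(BJ)/def2-SVP in the gas phase is 6.4 kcal/mol higher than counted from the separated molecules. One caution: in a basis of this size each partner borrows the other's basis functions once the two are close, which lowers the complex and the transition state by a few kcal/mol against the separated molecules (basis-set superposition).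

Then the level of theory, geometries untouched: with the saddle point and the minima on both sides kept as optimised at B3LYP-D3(BJ)/def2-SVP, the barrier in electronic energy above the separated molecules in the gas phase comes to 2.6 kcal/mol at B3LYP-D3(BJ)/def2-SVP, 5.0 kcal/mol at B3LYP-D3(BJ)/def2-TZVP, 4.1 kcal/mol at PBE0-D3(BJ)/def2-TZVP, 5.9 kcal/mol at ωB97X-D/6-311+G(d,p) and 7.3 kcal/mol at ωB97M-V/def2-TZVP. Written as shifts for quick reference, set against B3LYP-D3(BJ)/def2-SVP, B3LYP-D3(BJ)/def2-TZVP//B3LYP-D3(BJ)/def2-SVP raises the barrier, counted from the separated molecules, by 2.4 kcal/mol, both in electronic energy in the gas phase. With the other hybrid functional, set against B3LYP-D3(BJ)/def2-SVP, PBE0-D3(BJ)/def2-TZVP//B3LYP-D3(BJ)/def2-SVP raises the barrier, counted from the separated molecules, by 1.5 kcal/mol, both in electronic energy in the gas phase. And for the remaining entry, set against B3LYP-D3(BJ)/def2-SVP, ωB97X-D/6-311+G(d,p)//B3LYP-D3(BJ)/def2-SVP raises the barrier, counted from the separated molecules, by 3.4 kcal/mol, both in electronic energy in the gas phase.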